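In `CC(=O)[N-:4][N+:6](C)=[CH2:8]`, an acetyl group sits on N4, which bears the formal negative charge, and a methyl group sits on N6, which bears the formal positive charge and is double-bonded to the methylene carbon C8. In `CC(=O)[C:9](C)=[CH2:1]`, C9 carries a methyl group and an acetyl group and is double-bonded to the methylene carbon C1. The product drawn is `CC(=O)[N:4]1[N:6](C)[CH2:8][C@@:9](C)(C(C)=O)[CH2:1]1`.

The step drawn here, read from left to right, is a 1,3-dipolar cycloaddition of an azomethine imine to an alkene.

Which bonds join the two molecules? Two new bonds do: C8-C9 forms, and N4-C1 forms.

What becomes of the two double bonds at the carbons? C8-N6 drops to a single bond, and C9-C1 drops to a single bond.

What ring does the product contain? Five atoms stand in one ring, in the order N4, N6, C8, C9 and C1.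

What becomes of the formal charges? N4 and N6 carry none in the product.

What does C9 hold in the product? It has four carbon neighbours: C8, C1, the methyl carbon and the acetyl carbonyl carbon. The product is drawn with one configuration at this centre.

Barriers are told in electronic energy, at B3LYP-D3(BJ)/def2-SVP; each barrier stands above the separated molecules; nothing was optimised in a solvent model: the gas-phase geometries are kept, and the energy in such a model is computed on them as they are. The transition state computed for this step is the exo one. For this step a barrier of 4.0 kcal/mol in the gas phase stands beside one of 4.6 kcal/mol in a conductor-like polarizable continuum model of toluene: the change of medium shifts the barrier by +0.6 kcal/mol. Across the 222 steps counted in this class, the shift of the barrier has +1.6 kcal/mol as its median and +0.8 kcal/mol to +2.6 kcal/mol as the span of eight in ten; this step, itself counted, lies below that span. For a further step that belongs to this class, the barrier in the gas phase plus 1.6 kcal/mol serves as the estimate of the one in the conductor-like model of toluene, in most cases within 1.0 kcal/mol (so far does the span reach from its median); the margin takes up the spread of the shift: how near a continuum model comes to a real solvent is another matter; the margin of this class is larger than half of its median shift (1.0 kcal/mol against 1.6 kcal/mol): in eight of ten counted steps the barrier shifts the same way, by +0.8 kcal/mol at one end and +2.6 kcal/mol at the other. Taking this step as the case, 4.0 kcal/mol plus 1.6 kcal/mol is 5.6 kcal/mol; in the conductor-like model of toluene the calculation finds 4.6 kcal/mol; the gap, 1.0 kcal/mol, lies inside the margin; had nothing been added, only 0.6 kcal/mol would lie between the two: this step is served better without the rule; a step past the span's end nearer the median may still be inside the margin, which goes by the longer side.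

How often such an estimate holds was counted on some computed cases of the class; for further cases it may hold less often.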